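Phenoxy member: `c1ccc(O[C@@H:1]([CH2:4][CH:9]=[CH2:5])[CH:3]=[CH2:6])cc1>>c1ccc(O/[CH:1]=[CH:3]\[CH2:6][CH2:5][CH:9]=[CH2:4])cc1`. Hydroxymethyl member: `OC[C@H:1]([CH2:4][CH:9]=[CH2:5])[CH:3]=[CH2:6]>>OC/[CH:1]=[CH:3]\[CH2:6][CH2:5][CH:9]=[CH2:4]`. Each of the two reactions drawn here, read from left to right, is a Cope rearrangement.

What stays the same in both: a chain of six carbons, C6, C3, C1, C4, C9, C5, with a double bond at each end, C3-C6 and C9-C5. C1 carries one hydrogen, C4 is a methylene, and C6 and C5 are methylene ends. One bond forms, C5-C6, joining the two chain ends. One bond breaks, C4-C1, in the middle of the chain. C3-C6 drops to a single bond and C5-C9 drops to a single bond; C1-C3 rises to a double bond and C9-C4 rises to a double bond. The one thing changed is the group on C1. C1 is an end of the breaking bond, and the group sits directly on it. In the phenoxy member that group is a phenyl ring joined to C1 through oxygen, and the molecule is an ether. In the hydroxymethyl member it is a methylene carrying a hydroxyl, and the molecule is a primary alcohol. The phenoxy member gives an open-chain phenyl ether, the hydroxymethyl member an open-chain alcohol. Each product has C1-C3 drawn cis, with the group and C6 on one side, then C6 and C5 as two methylenes, and a terminal double bond at C9-C4.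

The energies at both levels rest on the geometries optimised at B3LYP-D3(BJ)/def2-SVP; a barrier means, for both members, the height above the reactant at its lowest located minimum; which barrier is the lower is said only for gaps over 1.0 kcal/mol; electronic energy and the gas phase apply to every barrier here. At B3LYP/def2-SVP the barrier is 34.8 kcal/mol for the phenoxy member and 36.5 kcal/mol for the hydroxymethyl member; between the two lies a gap of 1.7 kcal/mol, the phenoxy member being the lower. The phenoxy member comes to a barrier of 31.3 kcal/mol at B3LYP-D3(BJ)/def2-SVP, the hydroxymethyl member to one of 33.6 kcal/mol; between the two lies a gap of 2.3 kcal/mol, the phenoxy member being the lower. Going from B3LYP/def2-SVP to B3LYP-D3(BJ)/def2-SVP, the barrier of the phenoxy member moves by -3.5 kcal/mol, that of the hydroxymethyl member by -2.9 kcal/mol; the hydroxymethyl member's barrier less the phenoxy member's makes a gap of +1.7 kcal/mol before the change and of +2.3 kcal/mol after, a move of 0.6 kcal/mol. Taking the counted pairs of the class together, 254 pairs of 197 reactions, a single barrier moves by a median of 2.7 kcal/mol, the gap of a pair by a median of 0.5 kcal/mol, signs left aside; eight of ten gaps stay within 0.9 kcal/mol; among the 156 pairs with a called gap at B3LYP/def2-SVP the order is the same at B3LYP-D3(BJ)/def2-SVP for 134, the other way round for 1 and too close to call for 21; this pair is among those counted. Should a further pair of this class come up, carry the gap over from B3LYP/def2-SVP to B3LYP-D3(BJ)/def2-SVP unchanged and allow 0.9 kcal/mol, which covers eight cases of ten; against a gap's 0.5 kcal/mol, a barrier's own median move is 2.7 kcal/mol: twice as much or more; these numbers are on the change of level alone, not on how true either level is. Here the gap moves by 0.6 kcal/mol, which is within the allowance of 0.9 kcal/mol; the phenoxy member has the lower barrier at B3LYP/def2-SVP and at B3LYP-D3(BJ)/def2-SVP alike: the order holds.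

How often such an estimate holds was counted on some computed cases of the class; for further cases it may hold less often.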